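`COc1ccc(/[CH:5]=[N+:2](/C)[O-:9])cc1.C[C:3]#[C:8]Br`

Here is today's job: a new bond C5-C8 and a new bond O9-C3 have to be made, and no atom leaves either partner. This is the step as drawn: `COc1ccc(/[CH:5]=[N+:2](/C)[O-:9])cc1.C[C:3]#[C:8]Br>>COc1ccc([C@@H:5]2[N:2](C)[O:9][C:3](C)=[C:8]2Br)cc1`. As drawn, from left to right, this step is a 1,3-dipolar cycloaddition of a nitrone to an alkyne.

Take the left partner, `COc1ccc(/[CH:5]=[N+:2](/C)[O-:9])cc1`, and read it atom by atom. C5 carries one hydrogen and a benzene ring with a methoxy group at the opposite ring position, and C5 is double-bonded to N2. N2 holds a methyl group and O9, with a formal plus charge on N2 and a formal minus charge on O9. Now the right partner, `C[C:3]#[C:8]Br`. You see a triple bond between C3 and C8, with a methyl group on C3 and a bromine on C8.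

Then turn to the product, `COc1ccc([C@@H:5]2[N:2](C)[O:9][C:3](C)=[C:8]2Br)cc1`. It holds a five-membered ring. Walk around that ring and you pass C5, N2, O9, C3 and C8, and then you are back at C5. The formal charges are gone. C5-N2 drops to a single bond, and C8-C3 drops from a triple bond to a double bond. The bromine stays on C8, which now sits next to C5, and the methyl group stays on C3, which now sits next to O9.

We need two conventions for the walk along the path. Note that the level is B3LYP-D3(BJ)/def2-SVP in the gas phase, the energies are given in electronic energy and a barrier is counted from the complex of the two partners, unless something else is named. Note also that by bond order is meant the Wiberg bond order in the IAO basis, by charge the IAO charge.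

Now you can start walking. Where does the transition state lie? The transition state lies at 40% of the stretch of the path in which the bonds change. Keep your eyes on C5-C8 and O9-C3 at that spot. 40% of the way along the stretch of the path in which the bonds change, the electronic energy at B3LYP-D3(BJ)/def2-SVP in the gas phase lies 18.8 kcal/mol above the complex of the two partners; C5-C8 measures 2.23 Å (bond order 0.30), O9-C3 measures 2.11 Å (0.30). How high is that top? The calculation gives an 18.8 kcal/mol barrier at B3LYP-D3(BJ)/def2-SVP in the gas phase, in electronic energy, above the complex of the two partners, and right beside it stands a 21.0 kcal/mol barrier at ωB97M-V/def2-TZVP//B3LYP-D3(BJ)/def2-SVP in the gas phase, in electronic energy, above the complex of the two partners. And how far have the two forming bonds come there? At the transition state the two forming bonds stand, on average, at 30% of their change in bond order; under 40% counts as early and over 60% as late, so it is early; the per cent of the stretch measures something else, the place on the way. The path runs in one stage.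

Further along the path, what do C5-C8 and O9-C3 measure? 74% of the way along the stretch of the path in which the bonds change, the electronic energy at B3LYP-D3(BJ)/def2-SVP in the gas phase lies 0.7 kcal/mol below the complex of the two partners; C5-C8 measures 1.79 Å (bond order 0.78), O9-C3 measures 1.76 Å (0.71). The path goes on beyond the point at 74% of that stretch: the energy there is still 38.5 kcal/mol above the minimum at the product end of the path. The step as a whole has a reaction energy of -39.2 kcal/mol at B3LYP-D3(BJ)/def2-SVP in the gas phase, in electronic energy, between the minima at the two ends of the path.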